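Notes to self on this methane loss. The forecaster saw the two drawn sides, the list of changing bonds and the setting of the calculation; it saw no geometry, no bond order and no energy. The reaction as drawn is `[H]/N=[C:6](\[CH:3]=[C:9](C)[CH3:4])[CH3:5]>>[CH4:5].C[C:9]([CH:3]=[C:6]=N)=[CH2:4]`.

Reading the drawing myself. The reactant `[H]/N=[C:6](/[CH3:5])[CH:3]=[C:9](C)[CH3:4]` has an imine carbon C6 that carries the methyl carbon C5 and the vinylic carbon C3. C3 is double-bonded to C9, and C9 carries the methyl carbon C4 with the hydrogen H4. Between reactant and products C4-H4 breaks, C5-C6 breaks and C5-H4 forms. That gives methane, `[CH4:5]`, and the cumulated product `[CH2:4]=[C:9](C)[CH:3]=[C:6]=N`. In the drawn structures C4-C9 rises to a double bond, C9-C3 drops to a single bond, and C6-C3 rises to a double bond. The atoms H4, C4, C9, C3, C6 and C5 make up the ring of six at the saddle point.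

Now the forecast. The forecaster reasoned that the bond from a methyl group to a trigonal imine carbon is a strong one to cut. It also reasoned that the hydrogen goes from one saturated carbon to another, so that neither side of the transfer would get polar help. The conjugated frame was thought to help by spreading the change over the ring, but the forecaster expected the step to be costly all the same. For the geometry it expected C4-H4 to be stretched beyond a normal bond to hydrogen, and it expected C5-C6 to be largely but not completely cut. The forecaster argued that the carbon-carbon cleavage would have to be advanced before the cumulated product could repay anything, so the transition state should sit late.

The saddle point and the energies are the RGD1 data set's: electronic energies at B3LYP-D3/TZVP in the gas phase, each side as the set optimised it, each molecule on its own. The set assigned the saddle point to this reaction with a trained classifier and reports no path followed from it at a DFT level. Bond orders (Wiberg, IAO basis) and IAO charges are ours, at B3LYP-D3(BJ)/def2-SVP on the set's geometries.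

Geometry comes before energy in these notes. The optimised saddle point has a C4-H4 distance of 1.34 Å at the transition state. On that hydrogen contact: the forecast of 1.38 Å for C4-H4 came out 0.04 Å too long, which counts as a hit. The partner contact of H4 shows a C5-H4 distance of 1.46 Å. The methyl carbon and the imine carbon stand at a C5-C6 distance of 2.31 Å. The forecast of 2.15 Å for C5-C6 came out 0.16 Å too short.

Bond orders next, to see what the ring looks like. For the two bonds that break, the bond order of C5-C6 at the transition state, 0.35, is smaller than that of C4-H4, 0.50. Around the carbon frame I note a C4-C9 bond order of 1.30 at the transition state, a C9-C3 bond order of 1.43 and a C6-C3 bond order of 1.38. As shares of the whole change: C5-H4 stands at 42% of its change in bond order, and C4-H4 stands at 47% of its change in bond order. For the carbon-carbon bond, C5-C6 stands at 65% of its change in bond order. Averaged, the three forming and breaking bonds have made 51% of their change in bond order on average. As for where the saddle point sits, the blind forecast that the transition state would be late does not hold: this is a central transition state.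

Energies. For the step as written the data set has a 22.2 kcal/mol reaction energy. The back reaction, methane adding to the cumulated product, faces a 59.9 kcal/mol reverse barrier above the separate products. In the forward direction the calculation finds a barrier of 82.2 kcal/mol above the reactant. Set against that number, the blind forecast of 65.0 kcal/mol for the barrier came out 17.2 kcal/mol too low.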